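`C[Se@@:2]([CH2:3][C:5](Cc1ccccc1)=[CH2:1])=[O:4]`

C1-O4 to make, C3-Se2 to break: `C[Se@@:2]([CH2:3][C:5](Cc1ccccc1)=[CH2:1])=[O:4]>>C[Se:2][O:4][CH2:1][C:5](Cc1ccccc1)=[CH2:3]`. The step drawn here, read from left to right, is a [2,3]-sigmatropic rearrangement of an allylic sulfoxide or selenoxide (the Mislow-Evans type).

Left side first, for my own reference: a selenoxide. Se2 carries three partners: a methyl group, O4 through a double bond, and the methylene carbon C3. It is drawn with a defined configuration. The allyl unit reads C3, C5, C1: C3 is singly bonded to C5, and C5 is double-bonded to the terminal methylene C1. C5 also carries a benzyl group, so the branch point of the allyl unit is the middle carbon. Right side: O4 now bridges Se2 and C1, Se2 has two neighbours, and no configuration is drawn there. Bond orders to keep straight as drawn: Se2-O4 drops to a single bond. C1-C5 drops to a single bond. C5-C3 rises to a double bond, which makes C3 the new terminal methylene. At the saddle point the reacting atoms Se2, C3, C5, C1 and O4 form a ring of five atoms.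

The structures are the gas-phase ones throughout, and a solvent model is laid on them in single-point calculations; every barrier here is an electronic energy at B3LYP-D3(BJ)/def2-SVP; as its zero a barrier has the reactant at its lowest located minimum. This step has a barrier of 13.0 kcal/mol in the gas phase and one of 15.1 kcal/mol in a conductor-like polarizable continuum model of acetonitrile: a change of +2.1 kcal/mol. Across the 157 steps counted in this class, the same change of medium shifts the barrier by +2.8 kcal/mol in the median, and by +1.9 kcal/mol to +3.4 kcal/mol in eight of ten; this step is one of the counted; it lies within that span. If a further step of this class is in question, the estimate of the barrier in the conductor-like model of acetonitrile is the value in the gas phase plus 2.8 kcal/mol, plus or minus 0.9 kcal/mol, the span's greatest distance from the median; what the margin covers is the shift's spread among the counted steps, not a model's error. Worked through for this step, 13.0 kcal/mol plus 2.8 kcal/mol equals 15.8 kcal/mol, while the conductor-like model of acetonitrile gives 15.1 kcal/mol, a distance of 0.7 kcal/mol, inside the margin; with nothing added the gap would be 2.1 kcal/mol.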